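A: Start from the reactant as drawn, `C[CH:6]([C:4](=O)O)[C:8]([N:9]=[CH2:1])=[CH2:5]`. C6 is a saturated carbon that carries a methyl group, one hydrogen, the carboxyl carbon C4 and the vinylic carbon C8. C8 bears the terminal methylene C5 through a double bond and the imine nitrogen N9 through a single bond. N9 is doubly bonded to the methylene C1.

B: And the product?

A: `C[CH-:6][C:8]([N+:9]([C:4](=O)O)=[CH2:1])=[CH2:5]`. The carboxyl group now sits on N9, which has a formal positive charge, and C6 has a formal negative charge. C4-N9 forms and C6-C4 breaks. C8 stands between the atom that gives up the carboxyl group and the atom that receives it.

B: What would one say from the drawings alone?

A: The forecaster reasoned that the lone pair on N9 would attack the carbonyl carbon C4. It expected the old bond from C6 to let go only once that contact had tightened. So the new bond should change before the old one, and the path should run in two stages through its single transition state. The first stage was expected to be an addition-like closing of nitrogen on carbon, and the second should be the cleavage with separation of charge.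

B: And the height and place of the saddle point?

A: The forecaster thought that a product with separated charges and nothing around it to support them should lie high above the reactant. It reasoned that the transition state should therefore be late. It expected the four-membered arrangement, the loss of the carbon-carbon bond and the cost of separating charge to stack up into a very high barrier.

B: Then walk the path. Conventions, please.

A: For all that comes now, energies are given in electronic energy at B3LYP-D3(BJ)/def2-SVP in the gas phase, unless something else is named, and a barrier is counted from the minimum at the reactant end of the path. Also, bond orders are Wiberg bond orders in the IAO basis and charges are IAO charges.

B: Where do the migrating carbon and its two partners stand on the way up?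

A: Look at C4 between N9 and C6: at 25% of the stretch of the path in which the bonds change the electronic energy at B3LYP-D3(BJ)/def2-SVP in the gas phase is 43.2 kcal/mol above the minimum at the reactant end of the path, with C4-N9 at 1.80 Å (bond order 0.38), C6-C4 at 1.73 Å (0.79).

B: Next I want the same two contacts at the top of the path.

A: There, at 54% of that stretch the energy is 59.0 kcal/mol, with C4-N9 at 1.51 Å (bond order 0.83), C6-C4 at 2.20 Å (0.32).

B: Is that point the saddle itself?

A: Yes, the transition state comes at 54% of the stretch of the path in which the bonds change. On its position, the blind forecast that the transition state would be late holds: judged by how far the bond changes have come, the transition state is late.

B: Which of the two bonds moves first?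

A: As for the sequence, the forecast that C4-N9 would change before C6-C4 along the path has the numbers leaning for it: the bond orders put C4-N9 ahead, though the lead is not wide enough on every measure for a firm call.

B: Does the path show separate phases?

A: The forecast that the path would run in two stages does not hold: the path runs in one stage.

B: How high is the climb?

A: The path's own top corresponds to a barrier in electronic energy above the minimum at the reactant end of the path at B3LYP-D3(BJ)/def2-SVP in the gas phase that comes to 59.0 kcal/mol. A single-point energy on the same geometries yields a barrier in electronic energy above the minimum at the reactant end of the path at ωB97M-V/def2-TZVP//B3LYP-D3(BJ)/def2-SVP in the gas phase that comes to 66.1 kcal/mol.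

B: And against the estimate made from the drawings?

A: For the height, the blind forecast of 50.0 kcal/mol for the barrier in electronic energy above the minimum at the reactant end of the path at B3LYP-D3(BJ)/def2-SVP in the gas phase came out 9.0 kcal/mol too low.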